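How high is the barrier for this step, and how far does the number differ from one level of theory to the next?

Let us take it slowly and begin with the drawing: `C[CH2:8][OH:3].COc1ccccc1[N:5]=[CH2:7]>>C[CH:8]=[O:3].COc1ccccc1[NH:5][CH3:7]`. On the left, C8 carries a methyl group, the oxygen O3 and the hydrogen H8, and O3 carries H3. In the other molecule, N5 stands on a benzene ring with a methoxy group on the neighbouring ring carbon, and N5 is double-bonded to C7, a methylene end. Now compare the two sides of the arrow. H8-C7 forms, and H3-N5 forms as well. H8-C8 breaks, and O3-H3 breaks too. C8-O3 rises to a double bond, and C7-N5 drops to a single bond.

As drawn, from left to right, this step is an uncatalysed transfer of two hydrogens from an alcohol to an imine.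

The drawing leaves two questions open for you. How high is the saddle point between the two sides? And what number does each level give for it? The saddle point and the minima on both sides were optimised at B3LYP-D3(BJ)/def2-SVP, and each other level is a single point on those geometries. Energies are given in electronic energy at B3LYP-D3(BJ)/def2-SVP in the gas phase and a barrier is counted from the separated molecules, unless something else is named.

Start with the level of the geometry itself. Here the calculation finds a 15.3 kcal/mol barrier at B3LYP-D3(BJ)/def2-SVP in the gas phase, in electronic energy, above the separated molecules. For the two sides of the step, it has a -17.0 kcal/mol reaction energy at B3LYP-D3(BJ)/def2-SVP in the gas phase, in electronic energy, between the separate, relaxed molecules of the two sides.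

Now keep the structures as they are and turn to ωB97M-V/def2-TZVP. This single point yields a 26.0 kcal/mol barrier at ωB97M-V/def2-TZVP//B3LYP-D3(BJ)/def2-SVP in the gas phase, in electronic energy, above the separated molecules. The two sides of the step come out with a -15.1 kcal/mol reaction energy at ωB97M-V/def2-TZVP//B3LYP-D3(BJ)/def2-SVP in the gas phase, in electronic energy, between the separate, relaxed molecules of the two sides. Going from B3LYP-D3(BJ)/def2-SVP to ωB97M-V/def2-TZVP//B3LYP-D3(BJ)/def2-SVP, in electronic energy in the gas phase, raises the barrier, counted from the separated molecules, by 10.7 kcal/mol.

What, then, of ωB97X-D/def2-TZVP? On the same structures, the computed result is a 24.3 kcal/mol barrier at ωB97X-D/def2-TZVP//B3LYP-D3(BJ)/def2-SVP in the gas phase, in electronic energy, above the separated molecules. Between the two sides of the step stands a -16.5 kcal/mol reaction energy at ωB97X-D/def2-TZVP//B3LYP-D3(BJ)/def2-SVP in the gas phase, in electronic energy, between the separate, relaxed molecules of the two sides. Going from B3LYP-D3(BJ)/def2-SVP to ωB97X-D/def2-TZVP//B3LYP-D3(BJ)/def2-SVP, in electronic energy in the gas phase, raises the barrier, counted from the separated molecules, by 9.0 kcal/mol.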